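The first partner, `C[c:11]1[n:10][n:4][cH:7][n:6][n:3]1`, is a six-membered ring of four nitrogen atoms and two carbon atoms. C11 bears a methyl group and stands between N3 and N10. C7 bears only a hydrogen atom and stands between N6 and N4. The second partner, `[CH:1]#[C:2]C(F)(F)F`, is an alkyne. Its carbon C2 carries the trifluoromethyl group, and its terminal carbon C1 carries a hydrogen atom. In the product `C[C@:11]12[N:3]=[N:6][C@H:7]([CH:1]=[C:2]1C(F)(F)F)[N:4]=[N:10]2` two new bonds bridge the ring: C11-C2 forms and C7-C1 forms. The drawn structures also show that C2-C1 is a double bond in the product, where the alkyne had a triple bond. The adduct is therefore bicyclic, with the methyl group and the trifluoromethyl group on neighbouring carbon atoms.

From the structures alone, the forecaster reasoned that the four nitrogen atoms leave the ring short of electron density. It reasoned that such a ring would want a partner with density to give. The trifluoromethyl group was thought to pull density out of the alkyne, so the forecaster expected a mismatched pair and a raised barrier. The forecaster assumed that the complex of the two partners would be a shallow starting point. On the sequence, the forecaster argued that the methyl group should make C11 the poorer acceptor of the two ring carbons. It thought that C1 should be the end of the alkyne with density to offer, which is probably mistaken, since the trifluoromethyl group tends to make C1 the electron-poor end. The forecaster concluded that the bond from C7 to C1 would change ahead of the other new bond. The forecaster judged that this difference would stay limited, so it expected one stage through one transition state. It expected that transition state to be central along the path.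

Two conventions come before the numbers. By bond order is meant the Wiberg bond order in the IAO basis, by charge the IAO charge. What follows is electronic energy at B3LYP-D3(BJ)/def2-SVP in the gas phase wherever nothing else is named, with each barrier counted from the complex of the two partners.

On the climb, the two carbon-carbon gaps are what to look at: 24% into the stretch of the path in which the bonds change, the electronic energy at B3LYP-D3(BJ)/def2-SVP in the gas phase stands at 17.7 kcal/mol above the complex of the two partners; C11-C2 is 2.48 Å long (bond order 0.13), C7-C1 is 2.32 Å long (0.16). The top of the profile comes next, and the calculation gives a 20.3 kcal/mol barrier in electronic energy above the complex of the two partners at B3LYP-D3(BJ)/def2-SVP in the gas phase. Single-point energies on the same geometries give a 22.8 kcal/mol barrier in electronic energy above the complex of the two partners at ωB97M-V/def2-TZVP//B3LYP-D3(BJ)/def2-SVP in the gas phase. On the height, the blind forecast of 21.0 kcal/mol for the barrier in electronic energy above the complex of the two partners at B3LYP-D3(BJ)/def2-SVP in the gas phase came out 0.7 kcal/mol too high, which counts as a hit. Where on the path does this top stand? According to the calculation, the transition state lies at 40% of the stretch of the path in which the bonds change. On its character, the blind forecast that the transition state would be central does not hold: judged by how far the bond changes have come, the transition state is early.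

Beyond the top, the same two contacts and their bond orders are worth a second look: 50% into the stretch of the path in which the bonds change, the electronic energy at B3LYP-D3(BJ)/def2-SVP in the gas phase stands at 18.1 kcal/mol above the complex of the two partners; C11-C2 is 2.20 Å long (bond order 0.40), C7-C1 is 2.00 Å long (0.51). On the form of the profile, the blind forecast that the path would run in one stage holds: the path has a single stage. How do the two new bonds stand to each other? In the calculation, C7-C1 is half changed at 52% of the stretch of the path in which the bonds change, and C11-C2 is half changed at 58% of that stretch. On the sequence, the blind forecast that C7-C1 would change before C11-C2 along the path has the numbers leaning in its favour: they put C7-C1 ahead, though not by enough on every measure for a firm call.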